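Look at this step with me: `C[C@@:11]12[N:6]=[N:7][C@@H:10]([N:8]=[N:4]1)[C:1](C)=[C:3]2Br>>C[c:11]1[n:6][n:7][cH:10][c:1](C)[c:3]1Br.[N:8]#[N:4]`. Which bonds have to be made, and which broken? Read the labels and you find two that break, C11-N4 and N8-C10, and no bond between atoms that stand apart has to be made. C11 and C10 are the bridgeheads of the bicycle, joined through three bridges of two atoms each: N6 and N7, N4 and N8, C1 and C3. Take away the bridge of N4 and N8, and what do you have left? A ring of six atoms, C11, N6, N7, C10, C1 and C3, with a methyl group on C11, another on C1 and bromine on C3, while N4 and N8 leave as dinitrogen. As drawn, from left to right, this step is a retro-Diels-Alder loss of dinitrogen from the bicyclic adduct of an azine and an alkyne.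

The saddle point and the minima on both sides of it were optimised at B3LYP-D3(BJ)/def2-SVP, and every other level you meet today is a single point on those geometries. Two questions stand open. How high is the barrier at the geometry's own level? And what number does each other level give for this saddle point?

The setting, unless another is named: electronic energy, B3LYP-D3(BJ)/def2-SVP, the gas phase, with a barrier measured from the reactant at its lowest located minimum. The calculation starts you off with a barrier that comes to 1.0 kcal/mol in electronic energy above the reactant at its lowest located minimum at B3LYP-D3(BJ)/def2-SVP in the gas phase. The first single point gives a barrier that comes to 1.9 kcal/mol in electronic energy above the reactant at its lowest located minimum at PBE0-D3(BJ)/def2-TZVP//B3LYP-D3(BJ)/def2-SVP in the gas phase. Next comes a barrier that comes to 1.9 kcal/mol in electronic energy above the reactant at its lowest located minimum at ωB97M-V/def2-TZVP//B3LYP-D3(BJ)/def2-SVP in the gas phase. For the remaining single point you have a barrier that comes to 2.4 kcal/mol in electronic energy above the reactant at its lowest located minimum at ωB97X-D/def2-SVP//B3LYP-D3(BJ)/def2-SVP in the gas phase.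

And the two ends of the step, how far apart are they? On the geometry's own level you find a reaction energy that comes to -60.9 kcal/mol in electronic energy between the separate, relaxed molecules of the two sides at B3LYP-D3(BJ)/def2-SVP in the gas phase. The first single point gives a reaction energy that comes to -55.7 kcal/mol in electronic energy between the separate, relaxed molecules of the two sides at PBE0-D3(BJ)/def2-TZVP//B3LYP-D3(BJ)/def2-SVP in the gas phase. Next you read a reaction energy that comes to -62.7 kcal/mol in electronic energy between the separate, relaxed molecules of the two sides at ωB97M-V/def2-TZVP//B3LYP-D3(BJ)/def2-SVP in the gas phase. The remaining single point gives a reaction energy that comes to -60.4 kcal/mol in electronic energy between the separate, relaxed molecules of the two sides at ωB97X-D/def2-SVP//B3LYP-D3(BJ)/def2-SVP in the gas phase.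

Now set each single point against the geometry's own level, in the order you have just heard. Which way does each shift go, and by how much? Going from B3LYP-D3(BJ)/def2-SVP to PBE0-D3(BJ)/def2-TZVP//B3LYP-D3(BJ)/def2-SVP, in electronic energy in the gas phase, moves the barrier, counted from the reactant at its lowest located minimum, by 0.9 kcal/mol: the two values count as about the same. For the second single point, going from B3LYP-D3(BJ)/def2-SVP to ωB97M-V/def2-TZVP//B3LYP-D3(BJ)/def2-SVP, in electronic energy in the gas phase, moves the barrier, counted from the reactant at its lowest located minimum, by 0.9 kcal/mol: the two values count as about the same. And for the third, going from B3LYP-D3(BJ)/def2-SVP to ωB97X-D/def2-SVP//B3LYP-D3(BJ)/def2-SVP, in electronic energy in the gas phase, raises the barrier, counted from the reactant at its lowest located minimum, by 1.4 kcal/mol.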